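I start with what is drawn. The reactant is `CCC(N)(N)/N=N/N`, with labels `N/[N:1]=[N:3]/[C:8](N)(N)[CH2:2][CH3:6]`. C8 carries two amino groups, the ethyl chain through C2, and the nitrogen N3. N3 is doubly bonded to N1, and N1 bears a terminal amino group. The ethyl chain ends at C6, which holds H6.

Now the bookkeeping. N1-H6 forms. C6-H6 breaks. C8-C2 breaks. C2-C6 rises to a double bond, and that fragment leaves as `[CH2:6]=[CH2:2]`. C8-N3 rises to a double bond. N3-N1 drops to a single bond. The other product is `N[NH:1][N:3]=[C:8](N)N`. I count the reacting atoms: H6, C6, C2, C8, N3, N1. They form a ring of six atoms in the transition state.

What would one expect from this alone? The forecaster reasoned that no charge needs a resting place and that all changing atoms sit in one ring, so the path should run in a single stage. The forecaster thought the two amino groups on C8 would stabilise that carbon as its bond to C2 loosens. It reasoned that N1 would accept the hydrogen readily enough. The forecaster judged that both features should ease the climb, but that breaking a carbon-carbon bond and a carbon-hydrogen bond in the same step would still be costly. On timing, the forecaster argued that the heavy-atom bond would have to stretch first and that the amino groups should reward this, so C8-C2 was expected to change before N1-H6. The forecaster pictured a transition state that would lie midway between the two ends.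

I need conventions before I walk the path. For the energies, what follows is electronic energy at B3LYP-D3(BJ)/def2-SVP in the gas phase wherever nothing else is named, with each barrier counted from the minimum at the reactant end of the path. For the bonds, bond orders are Wiberg bond orders in the IAO basis.

I look at the three sigma bonds on the way up, where H6 still sits on its carbon. 24% into the stretch of the path in which the bonds change, the electronic energy at B3LYP-D3(BJ)/def2-SVP in the gas phase stands at 33.2 kcal/mol above the minimum at the reactant end of the path; N1-H6 is 1.92 Å long (bond order 0.06), C6-H6 is 1.11 Å long (0.90), C8-C2 is 2.01 Å long (0.69).

Where is the top? The calculation gives the transition state lies at 65% of the stretch of the path in which the bonds change. Its height comes out as a 52.3 kcal/mol barrier in electronic energy above the minimum at the reactant end of the path at B3LYP-D3(BJ)/def2-SVP in the gas phase. The second level, on the same geometry, gives a 62.2 kcal/mol barrier in electronic energy above the minimum at the reactant end of the path at ωB97M-V/def2-TZVP//B3LYP-D3(BJ)/def2-SVP in the gas phase. On the height: the blind forecast of 33.0 kcal/mol for the barrier in electronic energy above the minimum at the reactant end of the path at B3LYP-D3(BJ)/def2-SVP in the gas phase came out 19.3 kcal/mol too low.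

Which bond stands where at the top? The calculation says that at the transition state, C8-C2 is further along than N1-H6. On the position of the top: the blind forecast that the transition state would be central holds: judged by how far the bond changes have come, the transition state is central.

Next I want the midpoints of the individual changes. For the carbon-carbon bond, C8-C2 is half changed at 44% of the stretch of the path in which the bonds change. For the new bond to nitrogen, N1-H6 is half changed at 67% of that stretch. On the sequence: the blind forecast that C8-C2 would change before N1-H6 along the path holds: along the path N1-H6 lags behind C8-C2.

How many stages does the path have? On its shape: the forecast that the path would run in one stage holds: the path has a single stage.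

I finish at the product end and look at where H6 and the two fragments now stand. 98% into the stretch of the path in which the bonds change, the electronic energy at B3LYP-D3(BJ)/def2-SVP in the gas phase stands at 35.2 kcal/mol above the minimum at the reactant end of the path; N1-H6 is 1.04 Å long (bond order 0.84), C6-H6 is 1.88 Å long (0.07), C8-C2 is 2.69 Å long (0.03).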